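In `N#C[C:4]1=[C:3](C#N)[C@@H:5]2[CH2:10][CH2:9][C@H:6]1[CH:7]=[C:2]2c1ccccc1Cl>>N#C[c:4]1[c:3](C#N)[cH:5][c:2](-c2ccccc2Cl)[cH:7][cH:6]1.[CH2:10]=[CH2:9]`, two bonds have to be broken, C5-C10 and C6-C9, and none has to be made between atoms that were apart. The reactant is a dinitrile in which C5 and C6, each bearing one hydrogen, are joined to each other by three separate chains of carbon atoms. One chain consists of the methylene carbons C10 and C9, linked by a single bond, with C10 on C5 and C9 on C6. A second chain runs through C3 and C4, which share a double bond and each bear a cyano group; C3 is attached to C5, and C4 to C6. The third chain runs through C2 and C7, which share the other double bond of the reactant; C2 is attached to C5, and C7, bearing one hydrogen, to C6. C2 also carries a chlorophenyl group, whose chlorine stands on the ring carbon next to the one joined to C2. Freed from C5 and C6, the atoms C9 and C10 leave as ethylene, and C9-C10 rises to a double bond. The other product holds a new benzene ring, made up of C2, C3, C4, C5, C6 and C7. In that ring, C5 and C6 each bear one hydrogen and two ring carbons.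

For this reaction's class there is a card (the numbers of one class's reactions, counted together), made from 34 reactions that we computed ourselves; as drawn, each is a retro-Diels-Alder loss of an alkene from a bicyclooctadiene to an arene; all of them start from a bicyclooctadiene with cyano groups on both carbons of one double bond and a group on the other double bond. At ωB97M-V/def2-TZVP//B3LYP-D3(BJ)/def2-SVP in the gas phase, all energies are electronic; a barrier counts from the minimum at the reactant end of the path. On the card the middle eight tenths of the barriers run from 36.2 kcal/mol to 37.2 kcal/mol, around a median of 36.8 kcal/mol. For a member left out, the estimate by the others' median lies 0.4 kcal/mol from its calculated barrier on the mean; it comes within two kcal/mol for 100% of the members. Left out in its turn, this reaction is given 36.9 kcal/mol. This reaction's barrier from the calculation itself is 35.7 kcal/mol. That lies under the lower end of the span of the card's middle eight tenths. The estimate stands 1.2 kcal/mol too high, which is larger than the 0.4 kcal/mol that the card errs by on the mean. Of the two breaking bonds the card counts, in each reaction, the shorter and the longer; at the saddle point, the card has the shorter breaking bond (C5-C10 here) between 2.08 Å and 2.11 Å in eight of ten reactions and estimates 2.10 Å; calculated: 2.10 Å; the card has the longer breaking bond (C6-C9 here) between 2.12 Å and 2.16 Å in eight of ten reactions and estimates 2.13 Å; calculated: 2.12 Å.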